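Start with what sits at the reacting atoms. One reactant is `[F:9][C:7][F:1]`: a single carbon, C7, with two fluorines on it, F9 and F1, and no other substituent. The other is `Fc1ccc([C:6]#[C:8]c2ccccc2)cc1`, a diaryl alkyne. Its triple bond runs between C6 and C8. C6 carries a benzene ring with a fluorine para to the alkyne, and C8 carries a plain phenyl ring. Neither alkyne carbon has a hydrogen of its own. The product side holds one molecule, `Fc1ccc([C:6]2=[C:8](c3ccccc3)[C@@:7]2([F:9])[F:1])cc1`, and it has a three-membered ring. As drawn, from left to right, this step is an addition of a singlet carbene to an alkyne (a cyclopropene forms).

Setting the two sides next to each other, the ring atoms are C6, C8 and C7. Two bonds form, both at the carbene carbon: C7-C6 is a new bond to the carbon bearing the fluorinated ring, and C7-C8 is a new bond to the carbon bearing the phenyl ring. No bond is drawn as broken. C6-C8, triple on the left, is drawn double on the right, and that double bond lies inside the ring. C7 has four bonds in the product, two to fluorine and two to ring carbons, with F9 and F1 both on this one ring atom. Each of C6 and C8 has three neighbours in the product: the other alkene carbon, C7 and its aryl ring.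

By reaction energy is meant the difference between the separate, relaxed molecules of the two sides; both levels are run on one set of geometries, from B3LYP-D3(BJ)/def2-SVP; electronic energies in the gas phase are used throughout. For this step the calculation gives a reaction energy of -54.5 kcal/mol at M06-2X/def2-TZVP and of -52.0 kcal/mol at ωB97M-V/def2-TZVP, a shift of +2.5 kcal/mol. For this class (239 counted steps), the same change of level shifts the reaction energy by +2.7 kcal/mol in the median, by +1.9 kcal/mol to +3.4 kcal/mol in eight of ten; among those counted, this step lies inside that span. On a further step of the class, the class's rule gives its reaction energy at ωB97M-V/def2-TZVP as the one at M06-2X/def2-TZVP plus 2.7 kcal/mol, with a margin of 0.8 kcal/mol (how far the span above reaches from its median); such a margin covers the move from one level to the other and says nothing of the error left at the second. Worked on this step, -54.5 kcal/mol plus 2.7 kcal/mol makes -51.8 kcal/mol; the calculation at ωB97M-V/def2-TZVP has -52.0 kcal/mol; the difference, 0.2 kcal/mol, is inside the margin.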